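In `COC1C[N:9]([CH3:4])C1` a hydrogen, H4, sits on the carbon C4, and C4 is bonded to the ring nitrogen N9. In `COC1C[NH+:9]([CH2-:4])C1` the same hydrogen sits on N9. C4-H4 breaks and N9-H4 forms. The drawn product carries a formal positive charge on N9 and a formal negative charge on C4, which stay bonded to one another. The hydrogen moves between two neighbouring atoms, so the reacting atoms C4, H4 and N9 close a ring of three atoms at the transition state. The four-membered ring of the drawn molecule and its methoxy group appear unchanged on both sides. Which other reactions change the same two bonds, and what can they tell about this one before anything is computed for it?

The class is defined by the bonds that form and break (N9-H4 forms, and C4-H4 breaks), by one reactant molecule and by the data set of Grambow, Pattanaik and Green, computed anew at B3LYP-D3(BJ)/def2-SVP; nothing else is shared by rule. The numbers of the class are counted over 52 of the reactions of this class from the data set of Grambow, Pattanaik and Green that we have computed anew, drawn by lot, each with a path of our own that joins its two ends.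

How close does such a collection come when it is asked about one of its own? The test is to hide one barrier and to read it from the rest. For the energies that now enter, barriers are counted from the minimum at the reactant end of the path; unless something else is named they are given in electronic energy, in the gas phase, at ωB97M-V/def2-TZVP//B3LYP-D3(BJ)/def2-SVP. The test yields a mean absolute error of 7.1 kcal/mol for the card's own estimate of the barrier in electronic energy (the median of the other members), each member left out in turn. Counted another way, for 25% of the members the left-out estimate lies within two kcal/mol of the calculated barrier.

Where does the collection itself lie? Its anchor is a median barrier of the class of 75.6 kcal/mol in electronic energy above the minimum at the reactant end of the path. Toward the upper end stands a 90th-percentile barrier of the class of 88.1 kcal/mol.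

What does this give for the hydrogen shift at hand, and how does it stand against the computed value? Here the class card's estimate of 75.5 kcal/mol for the barrier in electronic energy above the minimum at the reactant end of the path at ωB97M-V/def2-TZVP//B3LYP-D3(BJ)/def2-SVP in the gas phase, made without this reaction, came out 4.6 kcal/mol too low.

What does the reaction's own path look like in energy? The calculation finds an 80.1 kcal/mol barrier in electronic energy above the minimum at the reactant end of the path at ωB97M-V/def2-TZVP//B3LYP-D3(BJ)/def2-SVP in the gas phase. From end to end of the path there is a reaction energy of 58.6 kcal/mol in electronic energy between the minima at the two ends of the path at ωB97M-V/def2-TZVP//B3LYP-D3(BJ)/def2-SVP in the gas phase. On the position of the saddle point along this path, this is a late transition state.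

Where is H4 at the top of the path, between the carbon it leaves and the nitrogen it joins? The collection offers lengths as well as energies. For the bond to nitrogen it has a median N9-H4 length of 1.18 Å at the transition states of the class. For the bond to carbon it has a median C4-H4 length of 1.39 Å, and toward the upper end a 90th-percentile C4-H4 length of 1.60 Å.

How do the estimates drawn from these lengths stand for this reaction? For the bond to nitrogen, the class card's estimate of 1.19 Å for N9-H4 at the transition state, made without this reaction, came out 0.05 Å too long. For the bond to carbon, the class card's estimate of 1.39 Å for C4-H4 at the transition state, made without this reaction, came out 0.05 Å too short. The optimised saddle point of this reaction itself has lengths of 1.14 Å for N9-H4 and 1.44 Å for C4-H4 at the transition state.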